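Bonds to make and break in `CS[C:8](=[S:1])[O:9][CH2:6][CH2:7]C(=O)C(F)(F)F>>CS[C:8]([SH:1])=[O:9].O=C(C(F)(F)F)[CH:7]=[CH2:6]`: H7-S1 is new on the product side, H7-C7 and C6-O9 are gone. The step drawn here, read from left to right, is a Chugaev elimination.

Left side, a single molecule: `CS[C:8](=[S:1])[O:9][CH2:6][CH2:7]C(=O)C(F)(F)F`, a xanthate ester. Its carbon C8 bears S1 as a thione sulfur, a methylthio group and O9. O9 leads on to C6, a methylene carbon, and C6 is joined to C7, a second methylene carbon. C7 carries H7 and a ketone carbonyl group, and that carbonyl carbon bears a trifluoromethyl group.

Right side, two molecules. One is `CS[C:8](=[O:9])[SH:1]`: here C8 bears the methylthio group, O9 as a carbonyl oxygen, and S1 as a thiol sulfur holding the former H7. The other is `[CH2:6]=[CH:7]C(=O)C(F)(F)F`, a trifluoromethyl vinyl ketone, with C6 as its methylene end and the ketone carbonyl group on C7.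

Note to self on the remaining changes: C7-C6 rises to a double bond, O9-C8 rises to a double bond, and C8-S1 drops to a single bond. At the transition state the reacting atoms H7, S1, C8, O9, C6 and C7 form a ring of six atoms.

The geometries come from B3LYP-D3(BJ)/def2-SVP and stay the same at both levels; by reaction energy is meant the difference between the separate, relaxed molecules of the two sides; all energies are electronic energies in the gas phase. This step's reaction energy reads 13.1 kcal/mol at M06-2X/def2-TZVP and 11.6 kcal/mol at ωB97M-V/def2-TZVP, a shift of -1.5 kcal/mol. Among the 148 steps counted for this class, the same change of level shifts the reaction energy by -0.8 kcal/mol in the median, by -1.5 kcal/mol to -0.3 kcal/mol in eight of ten; this step is among those counted and lies at the lower end of that span. With a further step of this class in hand, its reaction energy at M06-2X/def2-TZVP less 0.8 kcal/mol stands for the one at ωB97M-V/def2-TZVP, with a margin of 0.7 kcal/mol, as far as that span reaches from the median; such a margin covers the move from one level to the other and says nothing of the error left at the second. For this step the rule yields 13.1 kcal/mol less 0.8 kcal/mol, that is 12.3 kcal/mol, against 11.6 kcal/mol at ωB97M-V/def2-TZVP; the two values lie 0.7 kcal/mol apart, inside the margin.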